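How high is the barrier for this ring closure? We start at the whiteboard and draw the step.

`[Au+:1]<-1(<-[P:2](C(C)(C)C)(C(C)(C)C)C)<-[C:5](c2cc(OC)cc(-c3[nH]c(cc3)C(NC)=O)c2[NH2:4])#[C:3]1C>>[Au:1]([C:5]1c2cc(cc(c2[NH2+:4][C:3]=1C)-c1ccc([nH]1)C(=O)NC)OC)<-[P:2](C(C)(C)C)(C)C(C)(C)C`

What happens here is the attack of an ortho heteroatom on an aryl alkyne bound to gold. The complex is a singly charged cation, computed without a counterion. The origin of the structures and energies is a neural network potential, OrbMol v2.

We read the drawing from the metal outward. In the starting complex Au1 bears di-tert-butylmethylphosphine. On its other side Au1 sits on the alkyne carbons C5 and C3, and C3 carries a methyl group. C5 is attached to a benzene ring, and the neighbouring ring carbon carries the amino nitrogen N4. Further round, that ring bears a methoxy group and a pyrrole, and the pyrrole carries a methylamide. As the drawing has it, C3-N4 forms, and Au1-C3 breaks. The end drawing holds a new ring through N4, C3 and C5, fused to the benzene ring, with Au1 on C5.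

The drawing leaves us some questions. How far apart do C3 and N4 stand at the top of the climb, and how far has Au1 moved from C3 by then? Does Au1 stay on C5? What happens to the alkyne, and to the angles around the metal?

We begin with the atoms that move. At the saddle point C3-N4 is 2.33 Å, after the step 1.51 Å. At the transition state Au1-C3 comes to 2.71 Å; it is 2.31 Å before the step and 3.06 Å after the step. Next we look at the carbon that keeps the metal. Au1-C5 measures 2.11 Å at the saddle point, against 2.32 Å before the step and 2.06 Å after the step. C5-C3 is 1.22 Å before the step, 1.26 Å at the saddle point and 1.33 Å after the step. Last, we write up the angles. The angle Au1-C5-C3 moves from 74° through 105° at the transition state to 127°. At the saddle point the angle P2-Au1-C5 is 175°, after the step 179°.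

Now we turn to the energies. OrbMol v2 approximates ωB97M-V/def2-TZVPD; a small network taught at that level on like steps corrected the electronic energies. Zero-point energy is left out of the electronic energies. Gas-phase electronic energy is meant, counted from the starting minimum. The path passes through a saddle point 17.7 kcal/mol above the start. One starting conformer stands behind the barrier. The end lies 5.1 kcal/mol below the start.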